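`c1ccc(/[CH:2]=[CH:8]\[CH2:9][N:6]=[N+:5]=[N-:3])cc1>>c1ccc([C@H:2]([N:3]=[N+:5]=[N-:6])[CH:8]=[CH2:9])cc1`

`CCOC(=O)/[CH:2]=[CH:8]\[CH2:9][N:6]=[N+:5]=[N-:3]>>CCOC(=O)[C@@H:2]([CH:8]=[CH2:9])[N:3]=[N+:5]=[N-:6]`

The two reactions drawn here belong to one class: read from left to right, each is a [3,3]-sigmatropic shift of an allylic azide (Winstein rearrangement).

Both the phenyl member and the ethoxycarbonyl member share one reacting core: a chain of three carbons, C2, C8 and C9, with a double bond C8-C2 and an azide group on the methylene carbon C9. In each reactant the azide is bonded to C9 through N6, and N5 links N6 to the terminal nitrogen N3. In the same step, in both reactions, the new bond N3-C2 forms and the bond N6-C9 breaks. C9-C8 rises to a double bond and C8-C2 drops to a single bond. The one group that differs stands on C2, an atom that gains a bond: a phenyl ring in the phenyl member, and an ethoxycarbonyl group, joined through its carbonyl carbon, in the ethoxycarbonyl member. This group is attached directly to a reacting atom, and none of its own bonds is among those that form or break. Each product is an azide in which N3 is the nitrogen on carbon and N6 is the terminal nitrogen. There C2 carries the azide, the varied group, a hydrogen and a vinyl group made of C8 and C9, and it is a stereocentre as drawn.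

Either member's barrier starts from the reactant at its lowest located minimum; each structure is the one optimised in the gas phase, and the solvent model is laid on it by a single point; the kind of energy and the level stay the same throughout: electronic energy, at B3LYP-D3(BJ)/def2-SVP; gaps of 1.0 kcal/mol or less are left uncalled.

The barriers in the gas phase are 25.7 kcal/mol for the phenyl member and 26.7 kcal/mol for the ethoxycarbonyl member; at 1.0 kcal/mol apart the two are too close to call.

In a conductor-like polarizable continuum model of acetonitrile, the phenyl member has a barrier of 24.2 kcal/mol and the ethoxycarbonyl member one of 25.8 kcal/mol: the two lie 1.6 kcal/mol apart, and the phenyl member has the lower barrier.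

Going from the gas phase to the conductor-like model of acetonitrile, the barrier of the phenyl member moves by -1.5 kcal/mol, that of the ethoxycarbonyl member by -0.9 kcal/mol; the ethoxycarbonyl member's barrier less the phenyl member's makes a gap of +1.0 kcal/mol before the change and of +1.6 kcal/mol after, a move of 0.6 kcal/mol.

With 106 pairs of 82 reactions of this class counted, the median size of a barrier's move is 1.6 kcal/mol, that of a gap's move 1.3 kcal/mol; 1.9 kcal/mol or less holds for eight of ten gaps; the order that is called in the gas phase, in 92 pairs, stands in the conductor-like model of acetonitrile in 88, is turned round in none and is too close to call in 4; this pair is among those counted.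

Where a further pair of the class comes in, what the gap is in the gas phase serves as the estimate in the conductor-like model of acetonitrile, and 1.9 kcal/mol is what eight of ten keep within; a barrier by itself moves by 1.6 kcal/mol in the median, more than a gap (1.3 kcal/mol) but less than twice as far; the 1.9 kcal/mol comes from the spread of the gaps' moves and holds nothing of the error of the continuum model.

This pair's own move of the gap, 0.6 kcal/mol, lies within the 1.9 kcal/mol of eight in ten; in the gas phase the two are too close to call; in the conductor-like model of acetonitrile the phenyl member has the lower barrier.

How often such an estimate holds was counted on some computed cases of the class; for further cases it may hold less often.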